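The imine `CS(=O)(=O)/[N:7]=[CH:9]/C` has a methylsulfonyl group on its nitrogen N7: N7 is bonded directly to a sulfur that also bears two oxygens and a methyl group. Its carbon C9 carries one methyl group and one hydrogen, and C9-N7 is drawn as a double bond. The amine borane `[BH3-:1][NH3+:5]` contains no carbon. Its boron B1 is bonded directly to its nitrogen N5; B1 bears three hydrogens and a formal negative charge, and N5 bears three hydrogens and a formal positive charge. Of these six hydrogens, two are named here: H1 on B1 and H5 on N5. The reaction as drawn is `[BH3-:1][NH3+:5].CS(=O)(=O)/[N:7]=[CH:9]/C>>[BH2:1][NH2:5].CS(=O)(=O)[NH:7][CH2:9]C`. The step drawn here, read from left to right, is a transfer of two hydrogens from an amine borane to an imine.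

Two bonds form and two break, and each named hydrogen crosses from one partner to the other. On the nitrogen side, H5-N5 breaks and H5-N7 forms, taking H5 from the nitrogen of the amine borane to the nitrogen of the imine. On the other side, B1-H1 breaks and H1-C9 forms, taking H1 from boron to the carbon of the imine. C9-N7 drops to a single bond. The sulfur and its oxygens stand outside the bonds that change, as do the methyl group on C9 and the four unnamed hydrogens of the amine borane. New in the product `C[CH2:9][NH:7]S(C)(=O)=O` are the hydrogen on N7 and the second hydrogen on C9. In the product `[BH2:1][NH2:5]`, B1 and N5 each bear two hydrogens and no formal charge.

Geometries from B3LYP-D3(BJ)/def2-SVP; on them electronic energies in the gas phase, barriers from the complex of the two partners. Counted from the separated molecules this step's barrier at B3LYP-D3(BJ)/def2-SVP is negative, -7.6 kcal/mol: the two first bind to a complex 16.2 kcal/mol below them, and the saddle point still lies below where they started; so the barriers here count from that complex. The depth of the complex is no sharp number here: in a double-zeta basis close partners borrow each other's basis functions, and that lowers both the complex and the transition state by a few kcal/mol against the separated molecules. +3.9 kcal/mol: by so much this step's barrier moves from B3LYP-D3(BJ)/def2-SVP, 8.6 kcal/mol, to ωB97M-V/def2-TZVP, 12.5 kcal/mol. Among the 55 steps of its class computed alike the median move is +3.9 kcal/mol; between +2.9 kcal/mol and +5.0 kcal/mol lie eight of ten: this step lies inside that span. The barrier at B3LYP-D3(BJ)/def2-SVP with the class's median added came within 1.1 kcal/mol of the barrier at ωB97M-V/def2-TZVP in eight of ten or more of these steps: allow for as much on a next step of the class. On this step itself 8.6 kcal/mol with the median added gives 12.5 kcal/mol, 0.0 kcal/mol from the 12.5 kcal/mol at ωB97M-V/def2-TZVP: within that allowance; without the median added the miss is 3.9 kcal/mol; this step is one of the 55 steps counted.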